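`C[c:2]1[n:1][n:4][cH:6][n:10][n:3]1.C[C:11](C)=[CH2:5]>>C[C@:2]12[N:1]=[N:4][C@H:6]([N:10]=[N:3]1)[CH2:5][C:11]2(C)C`

`C[c:2]1[n:1][n:4][cH:6][n:10][n:3]1.C[C:11](C(F)(F)F)=[CH2:5]>>C[C@:2]12[N:1]=[N:4][C@H:6]([N:10]=[N:3]1)[CH2:5][C@:11]2(C)C(F)(F)F`

The two reactions shown share their class: either one, taken from left to right as drawn, is a Diels-Alder reaction of an azine with an alkene or allene.

The single change between the two structures lies in the alkene: one of the two methyl groups on C11 in the methyl member is a trifluoromethyl group in the trifluoromethyl member. On the left-hand side of each reaction stand two molecules, this alkene and a six-membered ring of four nitrogen atoms and two carbon atoms. Around that ring the atoms run C2, N1, N4, C6, N10, N3; C2 carries a methyl group and C6 a hydrogen. The alkene has its double bond between C11 and C5, with C5 a methylene end. The right-hand side of each reaction is one bicyclic molecule. Two bonds form, C2-C11 and C6-C5, and no bond is lost outright. C11-C5 drops to a single bond. C2-N1, C2-N3, N4-C6 and N10-C6 are single bonds on the right-hand side, while N1-N4 and N3-N10 are double bonds there. C2 and C6 are the bridgeheads, joined by three bridges: N1-N4, N3-N10 and C5-C11. The changed group sits directly on C11 on both sides: on the left on an alkene carbon, on the right on a carbon bonded to C2 and C5.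

Lower means more negative or less positive, and a lower member is named only where the two differ by more than 1.0 kcal/mol; a reaction energy is, for both members, the difference between the separate, relaxed molecules of the two sides, left-hand side subtracted from right-hand side; the four reaction energies are electronic energies, computed for the gas phase; the four numbers rest on the structures optimised at B3LYP-D3(BJ)/def2-SVP.

Taken at M06-2X/def2-TZVP, the reaction energy is -21.1 kcal/mol in the methyl member's case and -19.3 kcal/mol in the trifluoromethyl member's, so that the methyl member lies 1.8 kcal/mol lower.

At ωB97M-V/def2-TZVP, -23.6 kcal/mol is computed as the reaction energy of the methyl member, -21.9 kcal/mol as that of the trifluoromethyl member: a difference of 1.7 kcal/mol, and the methyl member lies lower.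

The difference, the trifluoromethyl member's reaction energy less the methyl member's, is what a formal exchange would cost or give: the trifluoromethyl member's reaction forwards together with the methyl member's backwards.

On going from M06-2X/def2-TZVP to ωB97M-V/def2-TZVP the reaction energy of the methyl member shifts by -2.5 kcal/mol, the one of the trifluoromethyl member by -2.6 kcal/mol; the difference reads +1.8 kcal/mol at M06-2X/def2-TZVP and +1.7 kcal/mol at ωB97M-V/def2-TZVP and so changes by 0.1 kcal/mol.

For this class the count runs over 319 pairs, which draw on 277 reactions: a pair's difference changes by a median of 0.3 kcal/mol, against 2.9 kcal/mol for a reaction energy alone, both as sizes; in eight pairs out of ten the change is 0.7 kcal/mol or less; ranking is possible at M06-2X/def2-TZVP for 234 pairs: at ωB97M-V/def2-TZVP the ranking comes out the same in 206, opposite in none, too close to call in 28; this pair was itself counted for the class.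

If a pair is a new one of this class, take the difference at ωB97M-V/def2-TZVP to be its value at M06-2X/def2-TZVP: within 0.7 kcal/mol of that value eight times out of ten; in 206 of the 234 ranked pairs the lower member stays the same; for a single reaction energy the median shift is 2.9 kcal/mol: at least twice a difference's 0.3 kcal/mol; what is measured is the change of level, not the error of either level.

For this pair the rule is off by 0.1 kcal/mol, a miss within the 0.7 kcal/mol that covers eight pairs in ten; and the methyl member keeps the lower reaction energy from M06-2X/def2-TZVP to ωB97M-V/def2-TZVP.

How often such an estimate holds was counted on some computed cases of the class; for further cases it may hold less often.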